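`C[Si-:1](C)[S@@H+:6]CC1CCC1`

Two methyl groups sit on Si1, and S6 next to it carries H6 and a methylene group that leads on to a cyclobutane ring, as drawn in `C[Si-:1](C)[S@@H+:6]CC1CCC1>>C[SiH:1](C)[S:6]CC1CCC1`. As drawn, from left to right, this step is a shift of a hydrogen from sulfur to silicon in the Lewis adduct of a silylene with a single thiol molecule, the second half of the insertion into the S-H bond, computed in the gas phase. Si1 carries a formal negative charge and is bonded to the two methyl carbons and to S6. S6 carries a formal positive charge and is bonded to Si1, to H6 and to the methylene carbon. The ring at the end of this side chain has four carbon atoms. The S6-H6 bond breaks and the Si1-H6 bond forms, with H6 passing between two atoms that are already bonded to each other. In the product both formal charges are gone: Si1 now bears the former H6, and S6 is a neutral sulfur bonded to Si1 and the methylene carbon. Both barriers are electronic energies in the gas phase, counted from the reactant at its lowest located minimum, on geometries from B3LYP-D3(BJ)/def2-SVP. +0.5 kcal/mol: by so much this step's barrier moves from M06-2X/def2-TZVP, 13.7 kcal/mol, to ωB97M-V/def2-TZVP, 14.2 kcal/mol. Computed alike, 141 steps of its class show a median move of +1.0 kcal/mol; eight of ten moves range from +0.7 kcal/mol to +1.3 kcal/mol: this step lies under the lower end of that span. For a next step computed alike expect the barrier at ωB97M-V/def2-TZVP within 0.3 kcal/mol of its barrier at M06-2X/def2-TZVP plus the class's median: the sum lay that near in eight of ten or more of the steps counted. Left as they are, this step's two barriers are 0.5 kcal/mol apart; the sum with the median, 14.7 kcal/mol, is 0.5 kcal/mol off, outside the allowance. This step belongs to the 141 steps counted.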